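The reactant side holds two molecules, a propane chain that carries two amino groups on one end carbon and a methyl group at the other end, and carbon dioxide: `NC(N)C[CH3:4].O=[C:2]=[O:3]>>NC(N)C[CH2:4][C:2](=O)[OH:3]`. On the product side the former methyl carbon bears a carboxylic acid group. C4-C2 forms, O3-H4 forms and C4-H4 breaks. In the calculation, the reactant end of the path is one complex in which the two partners lie side by side.

Reactant end of the path, transition state, product end: in that order, the Wiberg orders (IAO basis, at B3LYP-D3(BJ)/def2-SVP) of the bonds that change: C4-C2 0.00, 0.49, 0.97; O3-H4 0.00, 0.28, 0.85; C4-H4 0.96, 0.36, 0.00; C2-O3 1.94, 1.42, 1.07. The reacting atoms close a ring of four at the transition state, in which H4 lies between the methyl carbon C4 and the oxygen O3 of carbon dioxide. Within that ring, of the bonds that form or break, C4-H4, which breaks, has come furthest at the transition state, 63% of its change in bond order, and O3-H4, which forms, least, 32%.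

The IAO charges on the named atoms, at B3LYP-D3(BJ)/def2-SVP, in e, again at the reactant end of the path, the transition state and the product end: C4 -0.38, -0.44, -0.31; H4 0.13, 0.35, 0.35; O3 -0.33, -0.49, -0.46; C2 0.68, 0.58, 0.52. O3 is the oxygen of carbon dioxide that ends as the hydroxyl oxygen of the acid group, bonded to C2 on both sides of the drawing. The computed charges show that among the named atoms O3 has become more negative by 0.16 e on the way to the transition state, more than any other. H4 starts as one of the three hydrogens on the terminal carbon C4 and ends on the hydroxyl oxygen of the acid. For this hydrogen, among the named atoms H4 has become more positive by 0.22 e on the way to the transition state, more than any other. Most of the shift in charge on the named atoms is done by the transition state. Reactant end of the path, transition state, product end: in that order, the sum of the Wiberg orders of the changing bonds that end at one atom: O3 (O3-H4 and C2-O3): 1.94, 1.70, 1.92, the transition state's the lowest of the three; H4 (O3-H4 and C4-H4): 0.96, 0.64, 0.85, the transition state's the lowest of the three.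

For the insertion of carbon dioxide into the methyl carbon-hydrogen bond, the calculation gives a barrier in electronic energy above the separated molecules at ωB97M-V/def2-TZVP//B3LYP-D3(BJ)/def2-SVP in the gas phase that comes to 77.4 kcal/mol.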